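`C[C@:2]1(F)[CH:3]=[CH:5][O:6]1>>C/[C:2](F)=[CH:3]\[CH:5]=[O:6]`

`CC(C)(C)[C@:2]1(C)[CH:3]=[CH:5][O:6]1>>CC(C)(C)/[C:2](C)=[CH:3]/[CH:5]=[O:6]`

One class holds both reactions shown: taken from left to right as drawn, either one is a four-electron ring opening of a 2H-oxete.

One group separates the two structures: the fluorine on C2 of the fluoro member is a tert-butyl group in the tert-butyl member. On the left-hand side of each reaction stands a four-membered ring. Its atoms run C2, C3, C5, O6 and back to C2, with a double bond between C3 and C5. On the right-hand side stands an open chain running C2, C3, C5, O6. O6-C2 breaks, and the ring is gone. C3-C2 rises to a double bond, O6-C5 rises to a double bond, and C5-C3 drops to a single bond. Both members share these bond changes. The changed group sits directly on C2, an atom whose bonds change, on both sides. On the left-hand side C2 is the ring atom bonded to O6. On the right-hand side C2 is the carbon of the new double bond to C3.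

One definition serves both members: right-hand side less left-hand side, taken between the reactant and the product, each at its lowest located minimum; in the solvent model no structure is relaxed again: reactants and products stand as optimised in the gas phase; two reaction energies within 1.0 kcal/mol of each other are too close to call; otherwise the more negative one is named as the lower; only the medium changes; the reaction energies stay electronic and at B3LYP-D3(BJ)/def2-SVP.

The reaction energies in the gas phase are -28.0 kcal/mol (the fluoro member) and -25.8 kcal/mol (the tert-butyl member); the fluoro member's reaction energy is the lower of the two, by 2.2 kcal/mol.

For the reaction energy in a conductor-like polarizable continuum model of acetonitrile the calculation returns -28.0 kcal/mol for the fluoro member and -27.1 kcal/mol for the tert-butyl member: too close to call, the difference being 0.9 kcal/mol.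

The tert-butyl member's reaction energy less the fluoro member's equals the energy of an exchange on paper, in which the tert-butyl member's reaction runs forwards and the fluoro member's backwards.

As the medium changes, the fluoro member's reaction energy shifts by 0.0 kcal/mol, the tert-butyl member's by -1.3 kcal/mol; the difference was +2.2 kcal/mol and becomes +0.9 kcal/mol: a change of 1.3 kcal/mol.

From 264 reactions of this class 368 pairs were formed and counted: the median sizes are 1.0 kcal/mol for the shift of a reaction energy and 0.6 kcal/mol for the change of a difference; in eight pairs out of ten the change stays at 1.1 kcal/mol or less; ranking is possible in the gas phase for 303 pairs: in the conductor-like model of acetonitrile the ranking comes out the same in 289, opposite in none, too close to call in 14; this pair is part of that count.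

In the case of one more pair from this class, no correction is applied: the difference in the gas phase is taken over in the conductor-like model of acetonitrile, and eight times out of ten that misses by 1.1 kcal/mol or less; of the 303 ranked pairs the ranking survives in 289; for a single reaction energy the median shift is 1.0 kcal/mol, above the difference's 0.6 kcal/mol yet under two times that; whether the continuum model is right in itself, these counts do not say.

Carried over unchanged, this pair's difference would be off by 1.3 kcal/mol, outside the 1.1 kcal/mol allowed; the fluoro member lies lower in the gas phase, while in the conductor-like model of acetonitrile no lower member can be named.

How often such an estimate holds was counted on some computed cases of the class; for further cases it may hold less often.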